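Let's begin with what the two paths share. On both you have the same pair of starting molecules, the nitrone `C[C:4]1=[N+:1]([O-:7])CCC1` and the alkyne `C[C:9]#[C:8]CC#N`. Look at the nitrone. It is a ring of five atoms: N1, C4 and three methylene groups. C4 carries a methyl group and is double-bonded to N1. N1 carries a formal positive charge, and O7, bonded to N1, carries a formal negative charge. Now look at the alkyne. C8 and C9 are joined by the triple bond. C9 carries a methyl group, and C8 carries a methylene group that bears the cyano group.

What must happen on either path? C4 takes a new bond to one alkyne carbon, and O7 takes a new bond to the other, in the same step. C4-N1 drops to a single bond. The link between C8 and C9 is triple in the alkyne and double in either product. Each product has a new ring of five atoms, and that ring shares C4 and N1 with the old one.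

So where is the fork? It lies in which alkyne carbon goes to which end. Path 1 is drawn as `C[C:4]1=[N+:1]([O-:7])CCC1.C[C:9]#[C:8]CC#N>>C[C@@:4]12CCC[N:1]1[O:7][C:8](CC#N)=[C:9]2C`. Here C4-C9 forms and O7-C8 forms. In its product, `C[C:9]1=[C:8](CC#N)[O:7][N:1]2CCC[C@@:4]12C`, the methyl-bearing C9 is bonded to C4, and C8 with its cyano-bearing methylene group is bonded to O7. Path 2 is drawn as `C[C:4]1=[N+:1]([O-:7])CCC1.C[C:9]#[C:8]CC#N>>C[C@:4]12CCC[N:1]1[O:7][C:9](C)=[C:8]2CC#N`. Here the partners are swapped: C4-C8 forms and O7-C9 forms. Its product, `CC1=C(CC#N)[C@@]2(C)CCCN2O1`, has the same groups on the new ring in exchanged places.

That leaves you with open questions. What does each transition state look like? How high is each barrier? Can the two paths be told apart at all?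

Start with the geometry. On each path the reacting atoms C4, N1, O7, C8 and C9 form a ring of five atoms at the transition state. One convention will help you read the progress of the new bonds: bond orders are Wiberg bond orders in the IAO basis, at B3LYP-D3(BJ)/def2-SVP. Take path 1. The optimised saddle point has C4-C9 at 2.23 Å and O7-C8 at 2.05 Å at the transition state of path 1. How far have these two bonds come? C4-C9 has covered 33% of the way to its product bond order, and O7-C8 has covered 31% of the way to its product bond order.

Now go over to path 2, where the alkyne carbons have exchanged partners. Its saddle point has C4-C8 at 2.24 Å and O7-C9 at 2.05 Å at the transition state of path 2. And the progress? C4-C8 has covered 32% of the way to its product bond order, and O7-C9 has covered 31% of the way to its product bond order.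

Next come the energies, and both paths start from the same separated pair. For all of them, unless the sentence names something else, read every energy as electronic energy at ωB97M-V/def2-TZVP on geometries from B3LYP-D3(BJ)/def2-SVP in the gas phase and every barrier as measured from the separated molecules. Set the two paths side by side: the barrier in electronic energy above the separated molecules at ωB97M-V/def2-TZVP//B3LYP-D3(BJ)/def2-SVP in the gas phase on path 1, 12.9 kcal/mol, and that on path 2, 12.3 kcal/mol, are about the same. What does that gap come to? The barrier in electronic energy above the separated molecules at ωB97M-V/def2-TZVP//B3LYP-D3(BJ)/def2-SVP in the gas phase of path 2 and that of path 1 lie 0.6 kcal/mol apart, which counts as about the same. Can you name a winner from this? Path 2 and path 1 lie too close to name a winner.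

Now return to the transition states themselves. How are the two new bonds balanced on path 2? C4-C8 and O7-C9 are about equally far along at the transition state of path 2. And where do these saddle points stand on the way from the separated molecules to the products? The transition state is early in both paths.

Look past the saddle points now, to the two products with their exchanged groups. The reaction energy in electronic energy between the separate, relaxed molecules of the two sides at ωB97M-V/def2-TZVP//B3LYP-D3(BJ)/def2-SVP in the gas phase on path 1, -48.0 kcal/mol, is higher than that on path 2, -50.2 kcal/mol.

Last, set the two barriers side by side once more, at the level of the geometries. The barrier in electronic energy above the separated molecules at B3LYP-D3(BJ)/def2-SVP in the gas phase on path 1, 8.5 kcal/mol, and that on path 2, 7.6 kcal/mol, are about the same.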